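`N[O:9][CH3:6].C[CH:7]=[O:4]`

Take the bonds that have to be made and broken among O9, C6, C7 and O4 in this reaction: `N[O:9][CH3:6].C[CH:7]=[O:4]>>C[C@H:7]([O:4][CH3:6])[O:9]N`. What changes in this step is this: two carbon-oxygen bonds form, a carbon-oxygen bond breaks and a carbon-oxygen double bond becomes a single bond; the class of this step holds steps that start from two molecules, taken from a public data set and computed anew, that share one pattern of such changes with it. For the class it counts which bonds change and which of them share an atom, nothing else in the molecules; no member has more than 10 non-hydrogen atoms. What are you looking at on the left? One molecule is a chain of three heavy atoms: an amino nitrogen bonded to O9, and O9 bonded to the methyl carbon C6. The other is acetaldehyde, where C7 bears a methyl group and a hydrogen and is double-bonded to O4. Both molecules are neutral as drawn. Which atom has to find which partner? You can read it off the labels: C6-O9 breaks and the new bond C6-O4 forms, which hands the methyl group C6 from O9 to O4. Meanwhile O9 attaches to the aldehyde carbon in the new bond O9-C7, and C7-O4 drops to a single bond. What do the reacting atoms look like at the saddle point? C6, O9, C7 and O4 form a ring of four atoms there. And what is new in the product? C7 now bears two singly bonded oxygens, O4 with its methyl group and O9 with its amino group, and the product is drawn with a defined configuration at C7. Gas phase, electronic energies, barriers from the separated molecules; the geometries come from B3LYP-D3(BJ)/def2-SVP. This step's barrier is 64.4 kcal/mol at B3LYP/def2-SVP and 60.0 kcal/mol at B3LYP-D3(BJ)/def2-SVP: it moves by -4.4 kcal/mol. Over 102 steps of the class, computed alike, that change has a median of -4.5 kcal/mol; its middle eight tenths run from -6.0 kcal/mol to -3.7 kcal/mol: this step lies inside that span. What carries over to a next step computed alike is the barrier at B3LYP/def2-SVP plus the class's median, with an allowance of 1.5 kcal/mol, as an estimate of the barrier at B3LYP-D3(BJ)/def2-SVP: it held in eight of ten or more of these steps. With nothing added this step's barriers at B3LYP/def2-SVP and at B3LYP-D3(BJ)/def2-SVP lie 4.4 kcal/mol apart; the class's median added gives a sum of 59.9 kcal/mol, 0.1 kcal/mol away: within the allowance. The 102 steps counted include this step.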